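Which bonds have to be made and broken here? Read them off the reaction as drawn: `O=[N+]([O-])c1cccc(-c2cc[c:5](-[c:3]3[n:8][o:1][c:7](=O)[o:9]3)cn2)c1>>O=[C:7]=[O:1].O=[N+]([O-])c1cccc(-c2cc[c:5]([N:8]=[C:3]=[O:9])cn2)c1`. The step drawn here, read from left to right, is a loss of carbon dioxide from a dioxazolone to an isocyanate (the Lossen type).

Four bonds go on your list: C5-N8 forms, while C5-C3, N8-O1 and C7-O9 break. Where do these atoms stand in the reactant, `O=[c:7]1[o:1][n:8][c:3](-[c:5]2ccc(-c3cccc([N+](=O)[O-])c3)nc2)[o:9]1`? You see three rings in a row, joined by single bonds. At one end is a benzene ring with a nitro group, and that group stands meta to the bond that joins this ring to the middle one. The middle ring is a six-membered pyridine ring. The pyridine carbon next to the ring nitrogen bears the nitrophenyl group. C5 is another carbon of this ring, and one unlabelled ring carbon separates it from the ring nitrogen.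

What does C5 bear? It bears C3, and C3 belongs to the third ring, the five-membered dioxazolone. Read that ring in order: C3, N8, O1, C7, O9, and back to C3. You count two carbons, one nitrogen and two oxygens. C3 has no hydrogen: its three neighbours are C5, N8 and O9. C7 stands between O1 and O9 and bears a carbonyl oxygen outside the ring, which carries no label.

And what is new on the right? Two molecules stand there. In carbon dioxide, `O=[C:7]=[O:1]`, O1-C7 rises to a double bond, and C7 now bears O1 and the carbonyl oxygen alone. In the isocyanate, `[O:9]=[C:3]=[N:8][c:5]1ccc(-c2cccc([N+](=O)[O-])c2)nc1`, C5 now bears N8, and C3-O9 rises to a double bond.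

In this class one molecule passes through the saddle point; level, geometries and harmonic frequencies: B3LYP-D3(BJ)/def2-SVP, gas phase; both barriers count from the reactant at its lowest located minimum. The energy that vibrations keep at absolute zero, the zero-point energy, differs between starting point and saddle point: that difference is added. In electronic energy 42.0 kcal/mol, with zero-point energy 38.8 kcal/mol: this reaction's correction comes to -3.2 kcal/mol. Four in five of 233 counted reactions of the class show a correction from -3.3 kcal/mol to -3.0 kcal/mol, median -3.2 kcal/mol. What to try on a further reaction of the class: take off 3.2 kcal/mol, allow a margin of 0.2 kcal/mol; at least four cases in five stayed inside that. Here: 42.0 kcal/mol less 3.2 kcal/mol leaves 38.8 kcal/mol, against 38.8 kcal/mol computed: 0.0 kcal/mol apart, inside the margin.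

How often such an estimate holds was counted on some computed cases of the class; for further cases it may hold less often.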